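`[CoH:1]<-1(<-[CH:2](CNC(C(N(C2CC2)C(=O)c2cccnc2)(C)C)=O)=[CH2:4]1)(<-[C-]#[O+])(<-[C-]#[O+])<-[P:5](C)(C)C`

Unchanged on both sides of the step are the amide chain on C2, with its cyclopropyl group on nitrogen and its pyridine ring, and the carbon bearing the pair of methyl groups inside that chain. `[CoH:1]<-1(<-[CH:2](CNC(C(N(C2CC2)C(=O)c2cccnc2)(C)C)=O)=[CH2:4]1)(<-[C-]#[O+])(<-[C-]#[O+])<-[P:5](C)(C)C>>[Co:1](<-[P:5](C)(C)C)(<-[C-]#[O+])(<-[C-]#[O+])[CH2:4][CH2:2]CNC(=O)C(C)(C)N(C(c1cccnc1)=O)C1CC1`. The change drawn is an insertion of an alkene into a cobalt-hydrogen bond that gives the linear alkyl. The alkene is made up of C2 and C4; C4 carries only hydrogens, and C2 carries the amide chain through a methylene group. In the starting complex Co1 bears trimethylphosphine and two carbon monoxide ligands, and on Co1, P5 starts opposite H1. H1 is the hydride on the metal. At the start the alkene lies across the line from Co1 to H1, so its turn is part of the climb. C2-H1 forms, and Co1-H1 and Co1-C2 pass into an agostic contact. Both geometries and energies were produced by a neural network potential, OrbMol v2; OrbMol v2 approximates ωB97M-V/def2-TZVPD; a small network taught at that level on similar steps corrected geometries and energies alike. All three points were computed with paired spins, as a singlet, and one arrangement of the ligands was computed.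

The forecaster was given the structures, the type of step, the method and a remark on the start, but no number. The forecaster read the start as a saturated hydride and reasoned that the alkene had to turn about its hold on cobalt while H1 bent toward C2. It charged a cost to this turn, as the electron-rich metal, carrying its phosphine, gave electrons back to the alkene best in the starting orientation. The carbonyl ligands, as good acceptors, were judged to keep the metal from gripping the alkene too tightly, which kept the expected barrier moderate. Transfer of hydrogen to the substituted C2 looked slightly harder than transfer to an unsubstituted carbon, while the amide chain was taken to add mainly bulk and remote weak contacts. With C4 becoming the metal-bound carbon, the forecaster saw the better outcome for bulk, and it pictured the electron-poor alkyl keeping a carbon-hydrogen bond at C2 near the metal, perhaps with a little help from the pendant amide. A strong cobalt-carbon bond and a new carbon-hydrogen bond were weighed against the lost alkene hold and the lost cobalt-hydrogen bond, and the balance pointed to a step slightly uphill. The saddle point was imagined as fairly tight, with Co1-H1 stretched only modestly and C2-H1 still long.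

Barriers are counted from the first minimum, as gas-phase electronic energy. The climb came to a barrier that comes to 9.9 kcal/mol. The path started from a single initial conformer. On the barrier the forecaster said 13.0 kcal/mol, which is 3.1 kcal/mol too high. Electronic energies contain no zero-point energy, while a hydrogen moves in this step. The end lies 1.2 kcal/mol above the start, with a return barrier of 8.7 kcal/mol. For the end minus the start the forecast came to 2.0 kcal/mol, 0.8 kcal/mol too high. C2-H1 is 1.61 Å in the transition state and 1.17 Å after the step. For C2-H1 at the transition state the guess stood at 1.68 Å, 0.07 Å too long. Co1-H1 passes from 1.46 Å before the step to 1.49 Å in the transition state and to 1.71 Å after the step. The guess for Co1-H1 at the saddle, 1.53 Å, was 0.04 Å too long. Co1-C2 passes from 2.06 Å through 2.08 Å in the transition structure to 2.20 Å. C2-C4 goes from 1.40 Å before the step to 1.42 Å at the transition state and to 1.50 Å after the step. Co1-C4 is 2.03 Å at the saddle point and 1.95 Å after the step. The angle C4-Co1-H1 is 85° in the transition structure, and the angle Co1-H1-C2 measures 84° at the saddle point. Though it is not drawn, at the end H1 and C2 are still held by Co1, an agostic contact. The calculation did not choose which carbon ends on cobalt; the drawing set it.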